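What happens to the barrier of this step when the calculation changes, and what do I allow for on a next step of its kind?

Start with the drawing and with what sits on the reacting atoms: `N/[N:1]=[CH:7]\N.C[C:6](=O)[OH:4]>>C[C:6](=O)[N:1](N)[CH:7](N)[OH:4]`. One molecule has N1 double-bonded to C7; N1 carries an amino group, and C7 carries a further amino group and one hydrogen. The partner is acetic acid: C6 is its carboxyl carbon, bearing a methyl group and a carbonyl oxygen, and O4 is its hydroxyl oxygen. This step is classed by the bonds that change in it: a carbon-nitrogen bond forms, a carbon-oxygen bond forms, a carbon-oxygen bond breaks and a carbon-nitrogen double bond becomes a single bond; the other members are steps that start from two molecules, taken from a public data set and computed anew, that share this pattern. The class takes in which changing bonds share an atom and leaves out all else in a structure; in size the members go up to 10 non-hydrogen atoms.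

Now take the changes by their labels. N1-C6 is a new bond and C6-O4 breaks, so the acetyl group passes from O4 to N1. C7-O4 forms as a new bond, and C7-N1 drops to a single bond. Each of the four reacting atoms, N1, C6, O4 and C7, stands in two of the changing bonds, and at the saddle point they form a ring of four atoms. In the product, N1 has gained the acetyl group, and C7 has gained a hydroxyl group through O4.

Both barriers are electronic energies in the gas phase, counted from the separated molecules, on geometries from B3LYP-D3(BJ)/def2-SVP. Between M06-2X/def2-TZVP and ωB97M-V/def2-TZVP this step's barrier moves by -3.0 kcal/mol: from 37.6 kcal/mol to 34.6 kcal/mol. For that change the class's median is -2.6 kcal/mol over 70 steps computed alike; eight of ten lie between -3.7 kcal/mol and -1.7 kcal/mol; this step lies inside that span. The barrier at M06-2X/def2-TZVP with the class's median added came within 1.1 kcal/mol of the barrier at ωB97M-V/def2-TZVP in eight of ten or more of these steps: allow for as much on a next step of the class. 3.0 kcal/mol is this step's miss with nothing added, 0.4 kcal/mol its miss with the median added (37.6 kcal/mol gives 35.0 kcal/mol, against 34.6 kcal/mol at ωB97M-V/def2-TZVP); the second is within the allowance. This step is one of the 70 steps counted.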